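`C[C:2]([CH3:3])=[CH:6]/[CH:9]=[N:8]/c1cccc(C(F)F)c1>>C[C:2](=[CH2:3])/[CH:6]=[CH:9]\[NH:8]c1cccc(C(F)F)c1`

`C[C:2]([CH3:3])=[CH:6]/[CH:9]=[N:8]/c1cccc(Br)c1>>C[C:2](=[CH2:3])/[CH:6]=[CH:9]\[NH:8]c1cccc(Br)c1`

As drawn, from left to right, either reaction is a [1,5] sigmatropic shift of hydrogen from a methyl group, cis to the imine carbon and facing the lone pair of nitrogen, to the nitrogen of a 1-azadiene, giving a dienamine.

One swap separates the two structures: the difluoromethyl member has a difluoromethyl group on its phenyl ring, and the bromo member has a bromine atom at that same ring position. Everything else is drawn identically, so the rest of these notes covers both. Each reactant is an imine. N8 is double-bonded to C9 and also carries the substituted phenyl ring. C9 is joined to C6, and C6 is double-bonded to C2. C2 bears two methyl groups; the labelled one is C3, and H3 is the hydrogen on it that moves.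

Bond changes: the H3-N8 bond forms and the H3-C3 bond breaks. C3-C2 rises to a double bond, C2-C6 drops to a single bond, C6-C9 rises to a double bond, and C9-N8 drops to a single bond.

Where the changed group sits: meta to the ring carbon bonded to N8, with one ring carbon between them. It stands on no atom that gains or loses a bond, and on no neighbour of such an atom.

Each product is a dienamine with a terminal methylene at C3. C2 keeps the unlabelled methyl group, C2 and N8 are drawn cis across C6-C9, and N8 bears the former H3, C9 and the phenyl ring.

A gap is called only where it is larger than 1.0 kcal/mol; the zero of both barriers is the reactant at its lowest located minimum; one set of geometries, from B3LYP-D3(BJ)/def2-SVP, serves both levels; the kind of energy and the medium stay the same throughout: electronic energy, in the gas phase.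

At M06-2X/def2-TZVP one finds a barrier of 28.6 kcal/mol for the difluoromethyl member and of 30.4 kcal/mol for the bromo member: the difluoromethyl member has the lower barrier, by 1.8 kcal/mol.

The barriers at ωB97M-V/def2-TZVP are 29.0 kcal/mol for the difluoromethyl member and 30.8 kcal/mol for the bromo member, a gap of 1.8 kcal/mol with the difluoromethyl member as the lower.

From M06-2X/def2-TZVP to ωB97M-V/def2-TZVP the difluoromethyl member's barrier moves by +0.4 kcal/mol and the bromo member's by +0.4 kcal/mol; the gap, the bromo member's barrier less the difluoromethyl member's, stays at +1.8 kcal/mol: unchanged to the tenth.

Across 163 counted pairs of 135 reactions in this class, 0.5 kcal/mol is the median size of a barrier's move and 0.2 kcal/mol that of a gap's; eight of ten gaps move by 0.5 kcal/mol or less; 95 of the pairs have a gap that is called at M06-2X/def2-TZVP: at ωB97M-V/def2-TZVP the order is kept in 90 of these, turned round in none and too close to call in 5; the class's count takes in this pair too.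

If a further pair of this class is in question, what the gap is at M06-2X/def2-TZVP serves as the estimate at ωB97M-V/def2-TZVP, and eight of ten stay within 0.5 kcal/mol of that; a single barrier is another matter: its median move, 0.5 kcal/mol, is at least twice the gap's, 0.2 kcal/mol; these numbers leave aside how near either level comes to the truth.

For this pair the gap's move is 0.0 kcal/mol: within the 0.5 kcal/mol that covers eight cases of ten; the pair's order holds: the difluoromethyl member has the lower barrier at M06-2X/def2-TZVP and at ωB97M-V/def2-TZVP.

How often such an estimate holds was counted on some computed cases of the class; for further cases it may hold less often.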